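What do two kinds of calculation give for the barrier when this ring ketone splits into two molecules, and what should I allow for on a next step of its kind?

Let us read the groups off the drawing, `C[C@@H:9]1[CH2:8][C:1](=O)[C@@H:6]1C>>C[CH:6]=[C:1]=O.C[CH:9]=[CH2:8]`: a methyl group sits on C6 and another on C9, and the carbonyl carbon C1 stands next to C6 and C8. A class here gathers steps in which the same bonds change; in this step two carbon-carbon bonds break and two carbon-carbon single bonds become double bonds; its fellow members are steps that start from one molecule, from two public data sets, recomputed here. For the class it counts which bonds change and which of them share an atom, nothing else in the molecule; no member has more than 10 non-hydrogen atoms.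

The reactant `C[C@@H:9]1[CH2:8][C:1](=O)[C@@H:6]1C` is a cyclobutanone, a ring of four carbons running C1, C6, C9, C8 and back to C1. C6 and C9 each carry one hydrogen beside their methyl group, and both are stereocentres as drawn; C8 is a methylene carbon with two hydrogens. C6-C9 breaks, and C8-C1 breaks: these are opposite sides of the ring, with no atom in common. At the saddle point the reacting atoms form a ring of four atoms. C6-C1 rises to a double bond, giving the ketene `C[CH:6]=[C:1]=O`, whose C1 now bears only C6 and the oxygen; C9-C8 rises to a double bond, giving propene `[CH2:8]=[CH:9]C`, with C8 as its methylene end.

Barriers from the minimum at the reactant end of the path, in electronic energy, in the gas phase, on geometries optimised at B3LYP-D3(BJ)/def2-SVP. From B3LYP/def2-SVP to B3LYP-D3(BJ)/def2-SVP this step's barrier goes from 53.4 kcal/mol to 52.9 kcal/mol: by -0.5 kcal/mol. Its class, 67 steps computed alike, has a median of -0.5 kcal/mol for that change, with eight of ten from -1.0 kcal/mol to -0.1 kcal/mol: this step lies inside that span. The class's median move is small, -0.5 kcal/mol, so it is the allowance that counts; the barrier at B3LYP-D3(BJ)/def2-SVP of a next step computed alike is estimated by its barrier at B3LYP/def2-SVP with the class's median added, give or take 0.5 kcal/mol: eight of ten or more of the counted steps lay inside. If nothing is added, this step's barrier at B3LYP/def2-SVP is 0.5 kcal/mol off the one at B3LYP-D3(BJ)/def2-SVP; once the median is added the distance is 0.0 kcal/mol (the sum: 52.9 kcal/mol): within the allowance. The 67 steps counted include this step.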